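One group is all that separates these two rings: a methyl group in `C[C:1]1=[C:4](Cl)[CH2:3][O:5][C:7](=O)[CH2:2]1`, a methoxy group in `CO[C:1]1=[C:4](Cl)[CH2:3][O:5][C:7](=O)[CH2:2]1`. Both rings carry the chlorine on C4, the carbonyl group on C7, and O5 between C3 and C7. Each ring comes apart into carbon dioxide and a diene, `[CH2:2]=[C:1](C)[C:4](=[CH2:3])Cl` in the one case and `[CH2:3]=[C:4](Cl)[C:1](=[CH2:2])OC` in the other. Two bonds must break, C2-C7 and C3-O5. Meanwhile C1-C2 rises to a double bond, C4-C3 rises to a double bond, C7-O5 rises to a double bond and C1-C4 drops to a single bond.

Where does that leave the varied group? It stands on C1, an atom that loses no neighbour and gains none, while both of its ring bonds change order. C2, right beside C1, loses its bond to C7. C3 lies beyond C4 and loses its bond to O5.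

A sceptic wants three things settled before saying anything about this group. How high is the barrier in each member? Does C2-C7, beside the group's carbon, differ between the members at the transition state? Does C3-O5 differ as well?

The barrier comes up for inspection now. For this pair, energies are given in electronic energy at ωB97M-V/def2-TZVP//B3LYP-D3(BJ)/def2-SVP in the gas phase, unless something else is named, and a barrier is counted from the reactant at its lowest located minimum. Between the two rings, from the methoxy member to the methyl member the barrier in electronic energy above the reactant at its lowest located minimum at ωB97M-V/def2-TZVP//B3LYP-D3(BJ)/def2-SVP in the gas phase goes up by 10.3 kcal/mol, from 35.8 kcal/mol to 46.1 kcal/mol.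

A barrier is one number for a whole step, and the atoms at its top still have to be examined. For the quantities used from here on, charges are IAO charges and bond orders are Wiberg bond orders in the IAO basis, at B3LYP-D3(BJ)/def2-SVP.

How long is C2-C7 at each saddle point? C2-C7 at the transition state of the methoxy member, 1.68 Å, is shorter than that bond at the transition state of the methyl member, 1.76 Å. And C3-O5, with the charges on C3 and C7? The two members are about the same in the C3-O5 distance, the charge on C3 and the charge on C7, all at the transition state.

What charge sits on C2 and on O5, the atoms parting from C7 and C3? The charge on C2 at the transition state of the methyl member, -0.31 e, is more positive than that at the transition state of the methoxy member, -0.35 e, and the charge on O5 at the transition state of the methyl member, -0.43 e, is more positive than that at the transition state of the methoxy member, -0.46 e.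

Within each member, how do the two breaking bonds stand against each other? At the transition state of the methoxy member, C2-C7 is less advanced than C3-O5, and C3-O5 is further along than C2-C7 at the transition state of the methyl member. As for its place on the path, the transition state is central in both members.

Where does each step end, once the diene and carbon dioxide have separated? The reaction energy in electronic energy between the separate, relaxed molecules of the two sides at ωB97M-V/def2-TZVP//B3LYP-D3(BJ)/def2-SVP in the gas phase for the methyl member, 2.3 kcal/mol, is higher than that for the methoxy member, -3.0 kcal/mol.

Does the barrier go along with the C2-C7 distance at the transition state in this pair?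

In this pair the lower barrier in electronic energy above the reactant at its lowest located minimum at ωB97M-V/def2-TZVP//B3LYP-D3(BJ)/def2-SVP in the gas phase goes with the shorter C2-C7 distance at the transition state.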